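`CC(=O)[CH:1]=[N+:2]=[N-:5].CS(=O)(=O)/[N:6]=[CH:4]/C`

Study notes on one step. An acetyl group sits on C1, the diazo carbon; a methanesulfonyl group sits on N6, the imine nitrogen; and a methyl group sits on C4, the imine carbon: `CC(=O)[CH:1]=[N+:2]=[N-:5].CS(=O)(=O)/[N:6]=[CH:4]/C>>CC(=O)[C@@H:1]1[N:2]=[N:5][N:6](S(C)(=O)=O)[C@@H:4]1C`.

As drawn, from left to right, this step is a 1,3-dipolar cycloaddition of a diazo compound to an imine.

The left side has two molecules. One is diazoacetone, an open chain whose diazo unit runs C1, N2, N5, with a formal plus on N2 and a formal minus on N5. The other is a sulfonyl imine derived from acetaldehyde, with a double bond between C4 and N6. The right side has one molecule, a triazoline: a ring of five atoms, C1, N2, N5, N6 and C4, with three nitrogens in a row.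

Two bonds are new on the right, and each joins an outer atom of the diazo unit to an atom of the imine double bond. C1-C4 forms between the two carbons, and N5-N6 forms between the two nitrogens. No drawn bond breaks. C1-N2 drops to a single bond, and C4-N6 drops to a single bond. The formal charges on N2 and N5 are absent from the product. C1 and C4 are both drawn as stereocentres there, each with one hydrogen.

Each reaction energy is the difference between the separate, relaxed molecules of the two sides: what the product side has, less what the reactant side has; throughout this class two molecules become one; the level is B3LYP-D3(BJ)/def2-SVP in the gas phase, for geometries and harmonic frequencies too; 298.15 K, every species an ideal gas at 1 atm. The electronic reaction energy of this step, -13.2 kcal/mol, becomes 5.6 kcal/mol in free energy: the correction amounts to +18.8 kcal/mol. Two molecules end as one, so free motion has turned into vibration: the entropy term alone comes to +15.7 kcal/mol; the rest of the correction, +3.1 kcal/mol, is zero-point energy and thermal enthalpy. Across all classes, over 22,021 computed steps in which two molecules become one (none larger than 28 non-hydrogen atoms), the median of the corrections is +18.1 kcal/mol and four in five fall between +16.1 kcal/mol and +19.7 kcal/mol; so a step of no known class is estimated by its electronic reaction energy plus 18.1 kcal/mol, with 2.0 kcal/mol as the margin. That count is mostly of cycloadditions, though, and a whole class of any kind can lie outside its margin, often at about 15 kcal/mol. For the 68 steps counted in this class alone the correction has a median of +18.6 kcal/mol and spans +17.5 kcal/mol to +19.5 kcal/mol in four cases of five; this step lies inside that range. The finer rule puts the reaction energy in free energy of a further step of the class at its electronic reaction energy plus 18.6 kcal/mol, margin 1.1 kcal/mol, as far as that range reaches from the median; neither margin says how accurate a reaction energy is at this level: each measures the spread of the correction. For this step the coarser estimate is 4.9 kcal/mol, the computed value 5.6 kcal/mol: 0.7 kcal/mol away, inside the coarser rule's margin of 2.0 kcal/mol. The class's rule, worked likewise: -13.2 kcal/mol plus 18.6 kcal/mol gives 5.4 kcal/mol, 0.2 kcal/mol from the computed 5.6 kcal/mol, inside the class's margin of 1.1 kcal/mol; of the two the class's rule lands nearer.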